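`CC(C)[C:4]([C:6]1=[C:1]([CH3:9])CCC1)=[O:7]>>CC(C)/[C:4](=[C:6]1\CCC[C:1]1=[CH2:9])[OH:7]`

`COC[C:4](=[O:7])[C:6]1=[C:1]([CH3:9])CCC1>>COC/[C:4]([OH:7])=[C:6]1\CCC[C:1]1=[CH2:9]`

Taken from left to right as drawn, each of the two reactions is a [1,5] sigmatropic shift of hydrogen from a methyl group, cis to the carbonyl group, to the oxygen of an enone or enal, giving a dienol.

One change separates the two structures: the isopropyl member has an isopropyl group on C4, and the methoxymethyl member has a methoxymethyl group there. Everything else in the drawings is common to both, so one account of the atoms will do for my notes.

Left-hand side: a five-membered carbon ring with its double bond between C1 and C6. C1 carries the methyl carbon C9, which holds H9. C6 carries the carbonyl carbon C4, with O7 as the carbonyl oxygen.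

Right-hand side: the dienol, with two exocyclic double bonds on that ring. C9 is now a methylene end on C1, C4 is double-bonded to C6, and O7 is a hydroxyl oxygen on C4, holding the former H9.

Bond by bond: H9-O7 forms and H9-C9 breaks. C9-C1 rises to a double bond and C6-C4 rises to a double bond. C1-C6 drops to a single bond and C4-O7 drops to a single bond.

The changed group sits directly on C4 on each side, so it is on an atom whose bonds change. On the left that atom is the carbonyl carbon; on the right it is the hydroxyl-bearing carbon. In the methoxymethyl member the ether oxygen stands two bonds from C4 on both sides.

The level B3LYP-D3(BJ)/def2-SVP and electronic energy are common to the four reaction energies; lower means further towards the negative; at 1.0 kcal/mol or less apart, two reaction energies are too close to call; the structures of reactants and products were optimised once, in the gas phase, and both media use them; both reaction energies are defined alike: the difference between the reactant and the product, each at its lowest located minimum, with the left-hand side subtracted.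

In the gas phase the reaction energy of the isopropyl member is 13.4 kcal/mol and that of the methoxymethyl member 12.3 kcal/mol; the two differ by 1.1 kcal/mol, with the methoxymethyl member the lower.

Taken in a conductor-like polarizable continuum model of toluene, the reaction energy is 14.0 kcal/mol in the isopropyl member's case and 12.1 kcal/mol in the methoxymethyl member's; the two differ by 1.9 kcal/mol, with the methoxymethyl member the lower.

The methoxymethyl member's reaction energy less the isopropyl member's equals the energy of an exchange on paper, in which the methoxymethyl member's reaction runs forwards and the isopropyl member's backwards.

From the gas phase to the conductor-like model of toluene, +0.6 kcal/mol is the shift of the isopropyl member's reaction energy and -0.2 kcal/mol that of the methoxymethyl member's; that takes the difference from -1.1 kcal/mol to -1.9 kcal/mol: a change of 0.8 kcal/mol.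

Within the class (148 counted pairs from 120 reactions), by size, reaction energies shift by 0.5 kcal/mol in the median and differences change by 0.2 kcal/mol; eight in ten differences change by no more than 0.4 kcal/mol; a lower member is named in the gas phase in 89 pairs; in the conductor-like model of toluene that member stays lower in 86, gives way in none, and the call is too close in 3; this pair is one of the pairs counted for the class.

For one more pair from the class, the difference in the gas phase is kept as the estimate in the conductor-like model of toluene, with 0.4 kcal/mol either way covering eight cases out of ten; of the 89 ranked pairs the ranking survives in 86; a difference changes by 0.2 kcal/mol in the median, a reaction energy on its own shifts by 0.5 kcal/mol: at least twice as much; agreement between the two settings is counted; the accuracy of the continuum model is a separate matter.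

Held against that rule, this pair's difference changes by 0.8 kcal/mol, outside the rule's 0.4 kcal/mol; the ranking is the same both times: the methoxymethyl member lies lower in the gas phase and in the conductor-like model of toluene.

How often such an estimate holds was counted on some computed cases of the class; for further cases it may hold less often.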